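Start with the bonds that have to be made and broken in `C[Si](C)(C)C/[C:4](=[N:2]\C)[N:7]=[N+:9]=[N-:8]>>C[Si](C)(C)C[c:4]1[n:2](C)[n:8][n:9][n:7]1`. What is new on the right-hand side? N2-N8 forms, and that is the one new connection between atoms. What is lost? Go through the two structures atom by atom and you will find that every pair of atoms joined on the left stays joined on the right, so no connection goes away. The rest of the change is a redistribution of bond order along the chain.

Take C4. On the left it carries a double bond to N2 and a single bond to N7. Draw the product ring with localised double bonds and N2-C4 drops to a single bond, while C4-N7 gains double-bond character. What happens at N2? It keeps its methyl group, and on the right it is joined to three atoms: the methyl carbon, C4 and N8.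

Now the azide end. On the left N7, N9 and N8 make up the azide group, with a formal plus charge on N9 and a formal minus charge on N8. On the right both formal charges are gone, and N9-N8 stands in the ring. And the substituent on C4? The trimethylsilylmethyl group stays on C4 on both sides, and none of its bonds changes.

The product carries a five-membered ring of one carbon and four nitrogens, a tetrazole. Follow it round from C4: N2, N8, N9, N7 and back to C4. You can see that both ends of the chain, N2 and N8, belong to one molecule, so this step is a ring closure. How high is the barrier to closing N2-N8?

Each number in a solvent rests on single points at the gas-phase geometries, in electronic energy at B3LYP-D3(BJ)/def2-SVP, and is set against the gas phase; the barrier is counted from the minimum at the reactant end of the path; up to 0.5 kcal/mol counts as about the same. For this ring closure the calculation finds a barrier of 13.1 kcal/mol in the gas phase. With the conductor-like model, acetonitrile lowers the barrier by 0.8 kcal/mol; toluene lowers it by 0.3 kcal/mol: the second counts as about the same as in the gas phase. With SMD, acetonitrile lowers the barrier by 1.2 kcal/mol; toluene lowers it by 0.8 kcal/mol. For each solvent the two continuum models, the conductor-like one and SMD, give barriers within 0.5 kcal/mol of each other. By charge is meant the IAO charge. The labelled atoms are the imine carbon C4, the imine nitrogen N2 and the three azide nitrogens N7, N9 and N8, and the bonds that change at them are N2-N8, C4-N7, N2-C4, N7-N9 and N9-N8. Signs aside, the labelled atoms bear 0.27 e less charge at the transition state than at the reactant end of the path. In every 100 steps computed alike whose labelled atoms bear over 0.10 e less charge, signs aside, at the transition state, acetonitrile in the conductor-like model lowers the barrier in 31, raises it in 33 and leaves it about the same in 36: this step belongs to the 31 with the lower barrier; in SMD acetonitrile lowers this step's barrier.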